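`C[C:6](C)=[N+:7](c1ccccc1Cl)[BH3-:3]`

Which bonds have to be made and broken among the named atoms B3, H3 and C6 of `C[C:6](C)=[N+:7](c1ccccc1Cl)[BH3-:3]>>C[CH:6](C)[N:7](c1ccccc1Cl)[BH2:3]`?

The step drawn here, read from left to right, is a hydride shift from boron to carbon in the Lewis adduct of a borane and an imine. The step starts from the Lewis adduct of the borane and the imine, and the B-N bond stays; the saddle point and the path are computed here for that adduct alone, in the gas phase.

What sits at the reacting atoms in the reactant? Boron B3 carries three hydrogens, H3 among them, and a bond to N7. It also bears a formal negative charge. N7 bears a formal positive charge, and its neighbours are B3, C6 and a benzene ring. That ring carries a chlorine on the carbon next to the one bound to N7. C6 carries two methyl groups and a double bond to N7.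

Which bonds change as drawn? B3-H3 breaks and H3-C6 forms, one bond each way. C6-N7 drops to a single bond.

What is new in the product `[BH2:3][N:7](c1ccccc1Cl)[CH:6](C)C`? C6 now bears the former H3 beside its two methyl groups, and B3 now bears two hydrogens. Neither N7 nor B3 carries a formal charge any more.

The geometries come from B3LYP-D3(BJ)/def2-SVP; the barriers, electronic energies in the gas phase, count from the reactant at its lowest located minimum.

At B3LYP/def2-SVP this step's barrier is 25.4 kcal/mol, at B3LYP-D3(BJ)/def2-SVP 25.1 kcal/mol: a move by -0.3 kcal/mol. Computed alike, 108 steps of its class show a median move of 0.0 kcal/mol; between -0.5 kcal/mol and +0.6 kcal/mol fall eight of ten moves: this step lies inside that span. A small median move, 0.0 kcal/mol: the allowance is what to mind; for a next step of this class computed alike, add the class's median to its barrier at B3LYP/def2-SVP and allow 0.6 kcal/mol either way for the barrier at B3LYP-D3(BJ)/def2-SVP: no fewer than eight of ten counted steps lay within the allowance. Left as they are, this step's two barriers are 0.3 kcal/mol apart; once the median is added the distance is 0.3 kcal/mol (the sum: 25.4 kcal/mol): within the allowance. This step is one of the 108 steps counted.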